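The bonds to be made in `[CH2:4]=[N+:6]=[N-:3].CC(=O)C1=CC(=O)[CH:8]=[CH:1]C1=O>>CC(=O)C1=CC(=O)[C@@H:8]2[N:3]=[N:6][CH2:4][C@@H:1]2C1=O` are C4-C1 and N3-C8. The step drawn here, read from left to right, is a 1,3-dipolar cycloaddition of a diazo compound to an alkene. One molecule is diazomethane, a chain of the three atoms C4, N6 and N3. C4 is a methylene carbon that bears two hydrogens and is joined by a double bond to N6. N6 carries a formal positive charge and is joined by a second double bond to the terminal N3, which carries a formal negative charge. The other molecule is a benzoquinone: a six-membered carbon ring with two ring carbonyl groups in para relation, two ring double bonds, and an acetyl group on one ring carbon. C1 and C8 are the two ends of one of these ring double bonds, and each bears one hydrogen. The other ring neighbour of C1 is the carbonyl carbon bonded to the acetyl-bearing carbon. The other ring neighbour of C8 is the second carbonyl carbon, which is bonded to a ring carbon bearing a hydrogen. That carbon and the acetyl-bearing carbon share the second ring double bond, which takes no part in the change. C4 becomes bonded to C1 and N3 becomes bonded to C8, so the two ends of the chain are joined to the two ends of the ring double bond. C4-N6 drops to a single bond, and C1-C8 drops to a single bond. N6-N3 is drawn double on both sides of the arrow, and the product as drawn carries no formal charges. The product holds a new ring of C1, C8, N3, N6 and C4, fused to the carbon ring along C1-C8, with C1 and C8 as stereocentres that each keep their hydrogen. The acetyl group and both ring carbonyl groups stay on the carbon ring as drawn. Counted from the separated molecules; in this class two molecules meet at the saddle point; all at B3LYP-D3(BJ)/def2-SVP, geometries and harmonic frequencies too, as ideal gases at 298.15 K and 1 atm each. A Gibbs free energy of activation adds to the electronic barrier the changes in zero-point energy, thermal enthalpy and, times minus the temperature, entropy. In electronic energy 5.3 kcal/mol, in free energy 18.8 kcal/mol: this reaction's correction comes to +13.5 kcal/mol. Two molecules become one unit at the saddle point, so free motion turns into vibration: the entropy term alone comes to +12.5 kcal/mol. 641 reactions counted for the class: a median correction of +14.4 kcal/mol, four in five between +13.4 kcal/mol and +15.5 kcal/mol; here it lies inside that range. What to try on a further reaction of the class: add 14.4 kcal/mol, allow a margin of 1.1 kcal/mol; at least four cases in five stayed inside that. For this reaction the sum is 19.7 kcal/mol, the computed barrier 18.8 kcal/mol: a gap of 0.9 kcal/mol, inside the margin.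

How often such an estimate holds was counted on some computed cases of the class; for further cases it may hold less often.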